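`N[C:2]1=NC[CH:6]1/[CH:5]=[N:8]/O`

N8-C2 has to be made and C2-C6 has to be broken in the reaction `N[C:2]1=NC[CH:6]1/[CH:5]=[N:8]/O>>N[C:2]1=NC[CH:6]=[CH:5][N:8]1O`. What changes in this step is this: a carbon-nitrogen bond forms, a carbon-carbon bond breaks, a carbon-carbon single bond becomes a double bond and a carbon-nitrogen double bond becomes a single bond; the class of this step holds steps that start from one molecule, taken from a public data set and computed anew, that share one pattern of such changes with it. Of a structure only the changing bonds, and which of them have an atom in common, decide on membership; 10 non-hydrogen atoms is the largest member's size. The reactant is a four-membered ring of C2, C6, a methylene carbon and a ring nitrogen, with an oxime side chain on C6. C2 carries an amino group and a double bond to the ring nitrogen, and its single bond to C6 is the ring bond that breaks. C6 carries one hydrogen, the methylene carbon and the side-chain carbon C5. C5 carries one hydrogen and is double-bonded to N8, which carries a hydroxyl group. C2 and N8 are linked through C6 and C5. At the saddle point the reacting atoms C2, C6, C5 and N8 form a ring of four atoms. N8-C5 drops to a single bond and C5-C6 rises to a double bond. The new N8-C2 bond closes a six-membered ring in the product, where N8 bears C2, C5 and the hydroxyl group, and C2 bears N8 in place of C6. The two barriers are taken from the minimum at the reactant end of the path; one level serves throughout, B3LYP-D3(BJ)/def2-SVP in the gas phase, for geometries and harmonic frequencies too; in this class one molecule passes through the saddle point. Zero-point energy is what a molecule's vibrations keep at absolute zero; a barrier takes in its change from starting point to saddle point. With zero-point energy the barrier of this step reads 57.8 kcal/mol, in electronic energy 59.8 kcal/mol: they differ by the correction, -2.0 kcal/mol. Four in five of 281 counted steps of the class show a correction from -3.2 kcal/mol to -1.4 kcal/mol, median -2.1 kcal/mol; this step's correction lies inside that range. An estimate for a further step of the class: its electronic barrier with 2.1 kcal/mol taken off, give or take 1.1 kcal/mol; at least four counted steps in five bear that out. On this step the rule predicts 57.7 kcal/mol, the calculation finds 57.8 kcal/mol, 0.1 kcal/mol away, inside the margin.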